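In `C[C:6](=O)[C@@:3]1(C)[CH:7]=[CH:9][C:5](c2ccc(Cl)cc2)=[CH:1]1>>C[C:6](=O)[C@H:1]1[C:3](C)=[CH:7][CH:9]=[C:5]1c1ccc(Cl)cc1`, the bond to be made is C6-C1 and the bond to be broken is C6-C3. As drawn, from left to right, this step is a [1,5]-sigmatropic shift of an acyl group around a cyclopentadiene ring.

The reactant `C[C:6](=O)[C@@:3]1(C)[CH:7]=[CH:9][C:5](c2ccc(Cl)cc2)=[CH:1]1` is a neutral cyclopentadiene whose five-membered carbon ring runs C3, C7, C9, C5, C1 and back to C3. C3 is the one saturated ring carbon. It is quaternary and is the stereocentre of the reactant, bearing a methyl group and an acetyl group in addition to its two ring neighbours, C1 and C7. The carbonyl carbon of that acetyl group is C6, which is bonded to its own methyl group, its oxygen and C3. The ring double bonds as drawn are C9-C7 and C1-C5, linked by the single bond C5-C9. C5 carries a para-chlorophenyl group, while C1, C7 and C9 carry one hydrogen each. The two ring atoms exchanging the acetyl group, C1 and C3, are directly bonded to each other in the ring.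

The change at C6 is accompanied by four changes of bond order in the ring. C3-C7 rises to a double bond and C5-C9 rises to a double bond, while C1-C5 drops to a single bond and C9-C7 drops to a single bond. The product `C[C:6](=O)[C@H:1]1[C:3](C)=[CH:7][CH:9]=[C:5]1c1ccc(Cl)cc1` is an isomer of the reactant and also a cyclopentadiene. Its saturated ring carbon and stereocentre is now C1, which bears the acetyl group and one hydrogen. C3 is now a doubly bonded ring carbon that bears the methyl group.

Both barriers count from the reactant at its lowest located minimum, at B3LYP-D3(BJ)/def2-SVP, with geometries and harmonic frequencies of that level, as an ideal gas at 298.15 K and 1 atm; in this class one molecule passes through the saddle point. The Gibbs free energy of activation is the electronic barrier plus the changes in zero-point energy and thermal enthalpy, plus the entropy term, which is minus the temperature times the change in entropy. The barrier goes from 17.6 kcal/mol in electronic energy to 17.5 kcal/mol in free energy: by -0.1 kcal/mol. Four in five of 145 counted reactions of the class show a correction from -1.4 kcal/mol to +0.1 kcal/mol, median -0.6 kcal/mol; here it lies inside that range. A margin of 0.8 kcal/mol around the electronic barrier less 0.6 kcal/mol took in at least four in five of these reactions: keep it for a further reaction. What the median correction gives here, 17.0 kcal/mol, misses the computed 17.5 kcal/mol by 0.5 kcal/mol: inside the margin.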